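`O=C1CC[N+:3](=[CH2:4])[N-:1]1.FC(F)(F)[C:2]#[CH:8]>>O=C1CC[N:3]2[CH2:4][C:2](C(F)(F)F)=[CH:8][N:1]12`

`O=C1CC[N+:3](=[CH2:4])[N-:1]1.CCO[C:2]#[CH:8]>>CCO[C:2]1=[CH:8][N:1]2C(=O)CC[N:3]2[CH2:4]1`

One class holds both reactions shown: taken from left to right as drawn, either one is a 1,3-dipolar cycloaddition of an azomethine imine to an alkyne.

Both the trifluoromethyl member and the ethoxy member share one left-hand molecule, a five-membered ring that holds two adjacent nitrogens, a carbonyl group and two methylene groups. In it, N1 carries the formal negative charge and stands next to the carbonyl carbon, while N3 carries the formal positive charge and a double bond to the exocyclic methylene carbon C4. The other left-hand molecule is a terminal alkyne with the triple bond C2-C8, and C8 bears a hydrogen. The right-hand side of each reaction is a single neutral molecule of two fused five-membered rings. C4-C2 and N1-C8 are the two new bonds, and they close a ring of N1, N3, C4, C2 and C8. C4-N3 drops to a single bond, C2-C8 passes from a triple to a double bond, and the formal charges on N1 and N3 are gone. The one group that is changed stands on C2: trifluoromethyl in the trifluoromethyl member, and ethoxy, bonded through its oxygen, in the ethoxy member. On the left-hand side it sits directly on that alkyne carbon; on the right-hand side it sits on the same atom, now a ring carbon bonded to C4 and doubly bonded to C8.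

Reactants and products keep the structures optimised at B3LYP-D3(BJ)/def2-SVP, at whichever level their energy is computed; neither the kind of energy nor the medium changes: each number is an electronic reaction energy in the gas phase; lower means further towards the negative; at 1.0 kcal/mol or less apart, two reaction energies are too close to call; for both members the reaction energy is taken between the separate, relaxed molecules of the two sides, right-hand side less left-hand side.

At B3LYP-D3(BJ)/def2-SVP, -68.7 kcal/mol is computed as the reaction energy of the trifluoromethyl member, -67.4 kcal/mol as that of the ethoxy member; the difference comes to 1.3 kcal/mol, and the lower value belongs to the trifluoromethyl member.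

At B3LYP-D3(BJ)/def2-TZVP the trifluoromethyl member shows a reaction energy of -59.1 kcal/mol, the ethoxy member one of -58.6 kcal/mol; with a difference of 0.5 kcal/mol no lower member is named.

The difference, the ethoxy member's reaction energy less the trifluoromethyl member's, is itself a reaction energy: that of a formal exchange, the ethoxy member's reaction run forwards and the trifluoromethyl member's run backwards.

Putting B3LYP-D3(BJ)/def2-TZVP in place of B3LYP-D3(BJ)/def2-SVP shifts the trifluoromethyl member's reaction energy by +9.6 kcal/mol and the ethoxy member's by +8.8 kcal/mol; with its sign, the difference is +1.3 kcal/mol before and +0.5 kcal/mol after the change, 0.8 kcal/mol apart.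

From 257 reactions of this class 263 pairs were formed and counted: the median shift of a reaction energy is 9.1 kcal/mol in size, the median change of a difference 0.4 kcal/mol; eight in ten differences change by 0.8 kcal/mol or less; for the 197 pairs that can be ranked at B3LYP-D3(BJ)/def2-SVP, the ranking at B3LYP-D3(BJ)/def2-TZVP is the same in 189, reversed in none and too close to call in 8; this pair is one of the pairs counted for the class.

In the case of one more pair from this class, carry the difference at B3LYP-D3(BJ)/def2-SVP over unchanged; eight times out of ten the difference at B3LYP-D3(BJ)/def2-TZVP lies within 0.8 kcal/mol of that; the lower member stays the lower in 189 of 197 pairs that can be ranked; for a single reaction energy the median shift is 9.1 kcal/mol: at least twice a difference's 0.4 kcal/mol; the counts compare one setting with the other and give no verdict on either level.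

Held against that rule, this pair's difference changes by 0.8 kcal/mol, within the rule's 0.8 kcal/mol; the trifluoromethyl member lies lower at B3LYP-D3(BJ)/def2-SVP, while at B3LYP-D3(BJ)/def2-TZVP no lower member can be named.

How often such an estimate holds was counted on some computed cases of the class; for further cases it may hold less often.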